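`CC(C)(C)[C@H:3]1[CH2:8][CH2:2][C:9]1=O`

A tert-butyl group sits on C3 of the reactant, and a carbonyl oxygen sits on C9, the ring neighbour of C3: `CC(C)(C)[C@H:3]1[CH2:8][CH2:2][C:9]1=O>>CC(C)(C)[CH:3]=[CH2:8].O=[C:9]=[CH2:2]`.

As drawn, from left to right, this step is a [2+2] cycloreversion of a cyclobutanone to a ketene and an alkene.

What does the reactant hold? In `CC(C)(C)[C@H:3]1[CH2:8][CH2:2][C:9]1=O`, four carbons make up a four-membered ring. Read around the ring, they run C3, C8, C2, C9, and C9 closes back onto C3. C3 carries the tert-butyl group and one hydrogen, and it is the stereocentre of the molecule as drawn. The tert-butyl group is a quaternary carbon with three methyl groups, and none of its bonds stands among those that change. C8 and C2 are the two methylene groups of the ring, each with two hydrogens. C9 carries no hydrogen: its ring bonds go to C2 and C3, and its third partner is the oxygen.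

Which ring bonds are lost? Two bonds break, C2-C8 and C3-C9. They share no atom, so each of the four ring carbons is an end of one breaking bond. No pair of atoms that stands apart in the reactant ends up bonded, so no new bond forms between separate atoms.

What do the two fragments carry? One fragment holds C3 and C8, where C8-C3 rises to a double bond. This gives the alkene `[CH2:8]=[CH:3]C(C)(C)C`: C3 now bears the tert-butyl group, its one hydrogen and the double bond, and is a stereocentre no longer, while C8 is a methylene end. The other fragment holds C2 and C9, where C2-C9 rises to a double bond. This gives the ketene `[CH2:2]=[C:9]=O`: C9 now bears two double bonds, one to C2 and one to the oxygen, and C2 is a methylene end.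

Counted from the reactant at its lowest located minimum; in this class one molecule passes through the saddle point; all at B3LYP-D3(BJ)/def2-SVP, geometries and harmonic frequencies too, as an ideal gas at 298.15 K and 1 atm. A Gibbs free energy of activation adds to the electronic barrier the changes in zero-point energy, thermal enthalpy and, times minus the temperature, entropy. This reaction's barrier: 53.7 kcal/mol in electronic energy, 51.9 kcal/mol in free energy; the correction is -1.8 kcal/mol. 44 reactions counted for the class: a median correction of -1.9 kcal/mol, four in five between -2.7 kcal/mol and -1.4 kcal/mol; here it lies inside that range. A margin of 0.8 kcal/mol around the electronic barrier less 1.9 kcal/mol took in at least four in five of these reactions: keep it for a further reaction. What the median correction gives here, 51.8 kcal/mol, misses the computed 51.9 kcal/mol by 0.1 kcal/mol: inside the margin.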